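In `[H]/N=[C:8](/N)[CH2:5][O:4][C:2](C)=O>>[O:4]=[CH2:5].[H]/N=[C:8](/N)[C:2](C)=O` an amidine unit and an acetate ester stand on either side of a methylene carbon. The class of this step gathers steps that start from one molecule, drawn from two public data sets and recomputed at one level, in each of which, as here, a carbon-carbon bond forms, a carbon-carbon bond breaks, a carbon-oxygen bond breaks and a carbon-oxygen single bond becomes a double bond. For the class it counts which bonds change and which of them share an atom, nothing else in the molecule; no member has more than 10 non-hydrogen atoms.

Take the reactant from the amidine end. C8 bears a doubly bonded nitrogen with one hydrogen and an amino nitrogen, and its third bond runs to the methylene carbon C5. C5 bears two hydrogens and is joined to the ester oxygen O4. O4 links on to C2, the carbonyl carbon of the ester, which bears a methyl group and its doubly bonded oxygen. The reactant is one open chain, and C2 and C8 are joined through O4 and C5. In this step C5-C8 breaks and C2-O4 breaks. C2-C8 forms as the new bond, and C5-O4 rises to a double bond. At the saddle point the reacting atoms C2, O4, C5 and C8 form a ring of four atoms. Two molecules come out of the one. C5 and O4 make up formaldehyde, with C5 bearing its two hydrogens and O4 bearing the double bond to C5. The other product is a ketone whose carbonyl carbon C2 now bears the amidine carbon C8 directly.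

Measured from the minimum at the reactant end of the path, the two barriers share one level, B3LYP-D3(BJ)/def2-SVP in the gas phase, which also gave geometries and harmonic frequencies; in this class one molecule passes through the saddle point. At absolute zero the vibrations still hold energy, the zero-point energy; its change up to the saddle point corrects the electronic barrier. The electronic barrier of this step, 86.5 kcal/mol, becomes 83.6 kcal/mol with zero-point energy: the correction amounts to -2.9 kcal/mol. 101 steps of the class are counted: their median correction is -3.2 kcal/mol, and four of five run from -4.4 kcal/mol to -2.2 kcal/mol; this step's correction lies inside that range. With 3.2 kcal/mol taken off, the electronic barrier met the barrier with zero-point energy within 1.2 kcal/mol in at least four of five counted steps; the same serves for a further step of the class. Here: 86.5 kcal/mol less 3.2 kcal/mol leaves 83.3 kcal/mol, against 83.6 kcal/mol computed: 0.3 kcal/mol apart, inside the margin.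

How often such an estimate holds was counted on some computed cases of the class; for further cases it may hold less often.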